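I read the drawing: `C=C[N:7]=[N+:1]=[N-:2].C=CC(=O)[CH:8]=[CH2:9]>>C=CC(=O)[C@@H:8]1[N:2]=[N:1][N:7](C=C)[CH2:9]1`. N7 carries a vinyl group, and N2 is the bare end of the nitrogen chain. C8 carries the carbonyl group, and C9 is a plain methylene end. The ketone's other vinyl group stays untouched as drawn. As drawn, from left to right, this step is a 1,3-dipolar cycloaddition of an azide to an alkene. I count two new bonds, N7-C9 and N2-C8, and they close a ring of five atoms.

What should this cost? The forecaster reasoned that the carbonyl group would pull density out of the vinyl unit and leave C9 the most electrophilic site. It reasoned that N7 would be the more nucleophilic end of the dipole. It expected the vinyl group on N7 to lower the barrier a little. The forecaster judged that this addition would still not be fast. For the energy released, the forecaster reasoned that two pi bonds going over to two sigma bonds should release much energy. It expected lost conjugation in both partners to give part of that back.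

Now I need numbers, and I fix my terms: unless the sentence names something else, read every energy as electronic energy at ωB97M-V/def2-TZVP on geometries from B3LYP-D3(BJ)/def2-SVP in the gas phase and every barrier as measured from the separated molecules. The calculation gives a 15.5 kcal/mol barrier at ωB97M-V/def2-TZVP//B3LYP-D3(BJ)/def2-SVP in the gas phase, in electronic energy, above the separated molecules. The blind forecast of 19.5 kcal/mol for the barrier in electronic energy above the separated molecules at ωB97M-V/def2-TZVP//B3LYP-D3(BJ)/def2-SVP in the gas phase proved 4.0 kcal/mol too high.

That was the bare electronic energy. I go on kind by kind. With zero-point energy I get a 16.6 kcal/mol barrier at ωB97M-V/def2-TZVP//B3LYP-D3(BJ)/def2-SVP in the gas phase, in electronic energy with zero-point energy, above the separated molecules. The enthalpy of activation is the heat content of the saddle point minus that of the starting point, with zero-point and thermal motion counted in. For enthalpy I write down a 16.1 kcal/mol barrier at ωB97M-V/def2-TZVP//B3LYP-D3(BJ)/def2-SVP in the gas phase, in enthalpy, above the separated molecules. Free energy comes next, and I note a 28.3 kcal/mol barrier at ωB97M-V/def2-TZVP//B3LYP-D3(BJ)/def2-SVP in the gas phase, in free energy (harmonic, 1 atm), above the separated molecules. The low-mode treatment yields a 29.2 kcal/mol barrier at ωB97M-V/def2-TZVP//B3LYP-D3(BJ)/def2-SVP in the gas phase, in free energy (low modes after Grimme, 1 atm), above the separated molecules. I move the standard state and find a 26.4 kcal/mol barrier at ωB97M-V/def2-TZVP//B3LYP-D3(BJ)/def2-SVP in the gas phase, in free energy (harmonic, 1 M), above the separated molecules. Its low-mode partner is a 27.3 kcal/mol barrier at ωB97M-V/def2-TZVP//B3LYP-D3(BJ)/def2-SVP in the gas phase, in free energy (low modes after Grimme, 1 M), above the separated molecules.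

Now the zero. So far I have counted from the separated molecules. The two partners also form a complex at the reactant end of the path. From that minimum I read a 19.8 kcal/mol barrier at ωB97M-V/def2-TZVP//B3LYP-D3(BJ)/def2-SVP in the gas phase, in electronic energy, above the complex of the two partners. The same zero carries a 21.9 kcal/mol barrier at ωB97M-V/def2-TZVP//B3LYP-D3(BJ)/def2-SVP in the gas phase, in free energy (harmonic, 1 M), above the complex of the two partners. How far apart do the two zeros lie? Counted from the complex of the two partners the barrier in electronic energy at B3LYP-D3(BJ)/def2-SVP in the gas phase is 6.6 kcal/mol higher than counted from the separated molecules. The depth of the complex is no sharp number here: in a double-zeta basis close partners borrow each other's basis functions, and that lowers both the complex and the transition state by a few kcal/mol against the separated molecules.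

Where does the step lead? I start with a -20.7 kcal/mol reaction energy at B3LYP-D3(BJ)/def2-SVP in the gas phase, in electronic energy, between the minima at the two ends of the path. Next comes a -25.2 kcal/mol reaction energy at ωB97M-V/def2-TZVP//B3LYP-D3(BJ)/def2-SVP in the gas phase, in electronic energy, between the minima at the two ends of the path. The two sides as free molecules give a -33.0 kcal/mol reaction energy at ωB97M-V/def2-TZVP//B3LYP-D3(BJ)/def2-SVP in the gas phase, in electronic energy, between the separate, relaxed molecules of the two sides. The blind forecast of -38.0 kcal/mol for the reaction energy in electronic energy between the separate, relaxed molecules of the two sides at ωB97M-V/def2-TZVP//B3LYP-D3(BJ)/def2-SVP in the gas phase proved 5.0 kcal/mol too low.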